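Look at what sits around the reacting atoms. In `CC/[CH:9]=[N+:3](/C)[O-:1]`, C9 carries an ethyl group and one hydrogen, and its neighbour N3 carries a methyl group and O1. In `N#CC[C:6]#[CH:4]`, C4 is the end of the triple bond and bears a hydrogen, while C6 bears the cyanomethyl group. Now you can read the whole step: `CC/[CH:9]=[N+:3](/C)[O-:1].N#CC[C:6]#[CH:4]>>CC[C@H:9]1[N:3](C)[O:1][CH:4]=[C:6]1CC#N`.

The step drawn here, read from left to right, is a 1,3-dipolar cycloaddition of a nitrone to an alkyne.

Which bonds change? C9-C6 forms and O1-C4 forms. C9-N3 drops to a single bond, and C6-C4 drops to a double bond. The product holds a ring of five atoms: C9, N3, O1, C4 and C6.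

How high should the climb be? The forecaster reasoned that the cyano group, one carbon removed from the triple bond, would help only mildly. It expected the ethyl and cyanomethyl groups to cost only a small amount. The forecaster argued that bending the linear triple bond toward the product geometry would be expensive. And how far down should the step lead? The forecaster reasoned that two pi bonds would be traded for two new single bonds, and it expected the step to run strongly downhill.

Now the energies: unless something else is named, barriers are counted from the separated molecules and given in electronic energy, in the gas phase, at ωB97M-V/def2-TZVP//B3LYP-D3(BJ)/def2-SVP. The calculation gives a barrier of 12.1 kcal/mol at ωB97M-V/def2-TZVP//B3LYP-D3(BJ)/def2-SVP in the gas phase, in electronic energy, above the separated molecules. The blind forecast of 16.0 kcal/mol for the barrier in electronic energy above the separated molecules at ωB97M-V/def2-TZVP//B3LYP-D3(BJ)/def2-SVP in the gas phase turned out 3.9 kcal/mol too high.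

Is that the one number you can quote for this saddle point? Keep the geometries and change the level. The barrier in electronic energy above the separated molecules in the gas phase, always with the saddle point and the minima on both sides as optimised at B3LYP-D3(BJ)/def2-SVP, comes to 7.4 kcal/mol at B3LYP-D3(BJ)/def2-SVP, 12.0 kcal/mol at B3LYP-D3(BJ)/def2-TZVP, 13.5 kcal/mol at M06-2X/def2-TZVP, 6.0 kcal/mol at PBE0-D3(BJ)/def2-SVP and 12.1 kcal/mol at ωB97M-V/def2-TZVP.

How far does each level sit from the one that made the geometries? With B3LYP-D3(BJ)/def2-SVP as the reference, B3LYP-D3(BJ)/def2-TZVP//B3LYP-D3(BJ)/def2-SVP gives a barrier, counted from the separated molecules, that is 4.6 kcal/mol higher, in electronic energy in the gas phase. Next, with B3LYP-D3(BJ)/def2-SVP as the reference, M06-2X/def2-TZVP//B3LYP-D3(BJ)/def2-SVP gives a barrier, counted from the separated molecules, that is 6.1 kcal/mol higher, in electronic energy in the gas phase. Finally, with B3LYP-D3(BJ)/def2-SVP as the reference, PBE0-D3(BJ)/def2-SVP//B3LYP-D3(BJ)/def2-SVP gives a barrier, counted from the separated molecules, that is 1.4 kcal/mol lower, in electronic energy in the gas phase.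

Where does the step lead? The calculation finds a -44.3 kcal/mol reaction energy at ωB97M-V/def2-TZVP//B3LYP-D3(BJ)/def2-SVP in the gas phase, in electronic energy, between the minima at the two ends of the path. You also get a -42.4 kcal/mol reaction energy at B3LYP-D3(BJ)/def2-SVP in the gas phase, in electronic energy, between the minima at the two ends of the path. The two sides show a -51.9 kcal/mol reaction energy at ωB97M-V/def2-TZVP//B3LYP-D3(BJ)/def2-SVP in the gas phase, in electronic energy, between the separate, relaxed molecules of the two sides. The blind forecast of -42.0 kcal/mol for the reaction energy in electronic energy between the separate, relaxed molecules of the two sides at ωB97M-V/def2-TZVP//B3LYP-D3(BJ)/def2-SVP in the gas phase turned out 9.9 kcal/mol too high.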